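`CCCS(=O)(=O)N1CC[C:4](CNC(=O)c2ccc(Cl)cc2Cl)([C:6](=[O:3])[N:5]2[CH2:1]C(N)[CH2:2]2)[CH2:7]C1`

The bond that turns is C6-N5, the link between a carbonyl carbon and a ring nitrogen. We draw the whole molecule: `CCCS(=O)(=O)N1CC[C:4](CNC(=O)c2ccc(Cl)cc2Cl)([C:6](=[O:3])[N:5]2[CH2:1]C(N)[CH2:2]2)[CH2:7]C1` What happens here is a rotation about the bond from carbon to nitrogen of a tertiary amide. On the nitrogen side, N5 belongs to an azetidine ring. C1 and C2 are its methylene groups, and the ring carbon between them carries an amino group. On the carbon side, C6 holds O3 and joins C4, a fully substituted carbon of a piperidine ring. C7 is a ring methylene attached to C4, and C4 also bears a side arm: a methylene leading to a secondary amide with a dichlorophenyl group. At the far end of the piperidine ring, the nitrogen carries a propylsulfonyl group. The atoms we track are O3 and C4 on C6, and C1 and C2 on N5. The geometries and energies were produced by the neural network potential OrbMol v2.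

The drawing leaves several things open, and we put them on the board. Which methylene faces O3 at each end of the turn? Where do both methylene groups go at the top? What happens to the bonds around C6, and how far does N5 fold? Does the C4 side hold still while the azetidine ring swings? How tall is the barrier, and how far apart do the ends lie?

In the starting form C1 stands on the side of O3, and in the final form C2 does. C1 and C2 are alike in the drawing, so any gap between the ends comes from the shape of the rest. We follow the ring first. In the starting form the torsion angle O3-C6-N5-C1 is about -5°, at the top of the barrier 51°, in the final form about 150°. In the starting form the dihedral angle O3-C6-N5-C2 is about -170°, at the top of the barrier -51°, in the final form about 15°. At the top of the barrier both groups on N5 lean toward O3, one on each face of the carbonyl plane. Now we turn to the bonds at the centre. C6-N5 is 1.35 Å in the starting form, 1.43 Å at the top of the barrier and 1.35 Å in the final form. C6-O3 is 1.23 Å in the starting form, 1.21 Å at the top of the barrier and 1.23 Å in the final form. C6-C4 runs from 1.53 Å through 1.52 Å at the top of the barrier to 1.53 Å. The total of the bond angles around N5 goes from 359° in the starting form to about 320° at the top of the barrier and to 350° in the final form. The potential was trained to match ωB97M-V/def2-TZVPD. We look next at the carbon side. C4-C6 turns as well on the way, and the dihedral angle C7-C4-C6-O3 runs from about -125° in the starting form to -125° at the top of the barrier and to about 160° in the final form.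

Barriers start from the starting minimum, in gas-phase electronic energy. The path crosses a saddle point 12.3 kcal/mol above the start. The barrier is that of one starting conformer. The step ends 1.2 kcal/mol above its start, and we write down 11.1 kcal/mol for the reverse step. Only one of the two ways over the top was computed.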